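Let us begin with what the forecaster can see: two drawn structures and the bonds that change. What it cannot see is any number from the calculation. We put the step on the board: `CC(C)CNC(c1c(=O)c2c([n:6]ccc2)n(c1)-c1cccc(Br)c1)=O.C[CH2:9][Br:4]>>CC(C)CNC(c1cn(c2[n+:6](cccc2c1=O)[CH2:9]C)-c1cccc(c1)Br)=O.[Br-:4]`. In kind, the step is a displacement of halide from an alkyl halide by a pyridine-type nitrogen.

Reading the drawing, the substrate has two fused six-membered rings, with N6 in one and an aryl-bearing nitrogen in the other. In the bromoethane, Br4 is bonded to the methylene carbon C9. N6-C9 forms and C9-Br4 breaks, and two neutral reactants give a cation and a bromide anion.

The forecaster reasoned that these neutral partners would have to build up a large dipole unaided and should pay for it in the barrier. It reasoned that the neighbouring ring nitrogen should push electron density toward N6. The forecaster thought that the keto-amide system would withdraw density against this. It expected the aryl group to stand close to the line of attack. The forecaster assumed that the methyl group on C9 would hinder the approach from the back. The forecaster reasoned from a simple pyridine with a methyl halide as a yardstick and judged that these last two features should push the barrier upward.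

For the geometry, the forecaster reasoned that bromide would have to depart far enough to carry nearly a full negative charge. C9-Br4 should then be stretched well beyond its normal length, the forecaster concluded. N6-C9 was thought to be fairly well formed.

Now we turn to the calculation. Both geometries and energies come from a neural network potential, OrbMol v2. Numbers mean gas-phase electronic energy, measured from the two partners' complex, if nothing else is said.

How high is the climb? The calculation arrives at a barrier of 41.2 kcal/mol. The blind forecast of 29.0 kcal/mol for the barrier turned out 12.2 kcal/mol too low. One initial conformer stands behind the barrier.

Next we look at the transition state itself. The three reacting atoms appear there with N6-C9-Br4 at 161° at the saddle point. Wiberg bond orders and charges are those of GFN2-xTB. The two changing bonds show a bond order of 0.44 for N6-C9 at the saddle point and a bond order of 0.42 for C9-Br4.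

Let us take the bond that breaks. The reactant shows C9-Br4 of length 1.96 Å at the path's reactant end, and the saddle point shows C9-Br4 measuring 2.61 Å at the transition state. The guess of 2.52 Å for C9-Br4 was 0.09 Å too short.

Then comes the bond that forms. The product has N6-C9 of length 1.51 Å at the product end of the path, and the saddle point has N6-C9 of length 1.90 Å at the saddle point. The guess of 2.03 Å for N6-C9 lay 0.13 Å too long. The potential was trained to match ωB97M-V with def2-TZVPD.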